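Question: for the step `O=[N+]([O-])/[CH:1]=[CH:7]/[CH:9]=[CH2:6].C[C:4](C=O)=[CH2:5]>>C[C@:4]1(C=O)[CH2:6][CH:9]=[CH:7][C@H:1]([N+](=O)[O-])[CH2:5]1`, how high is the barrier, how long are the two forming bonds at the transition state, and where along the path does that transition state sit?

On seeing the structures, the forecaster reasoned that both partners were electron-poor. It expected the nitro group to drain the diene and the aldehyde group to drain the dienophile. That pairing should be a poor electronic match, and the frontier-orbital stabilization should be weak. The forecaster concluded that the barrier would sit high. The forecaster argued that C1 and C4 would end up in the less favourable placing across the ring, and that this would add to the barrier.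

The two bonds were expected to form unevenly. The forecaster reasoned that the methylene end C5 could approach the nitro-bearing carbon closely, so that C1-C5 should be clearly forming. The forecaster judged that C6 would have to reach a carbon carrying both a methyl group and the aldehyde group. It argued that this carbon was polarized the wrong way for early bonding, so that C6-C4 should lag considerably. The forecaster concluded that C1-C5 clearly forming, C6-C4 still open and a high barrier would place the transition state centrally, roughly midway along the path.

As drawn, from left to right, this step is a Diels-Alder reaction.

As drawn, C6 and C1 are the two ends of the four-carbon chain C6, C9, C7, C1, and C1 carries the nitro group. C4 and C5 are the two carbons of the double bond of the second molecule, and C4 carries the methyl group and the formyl group. Two bonds form, C1-C5 and C6-C4, so a ring of six atoms closes. C9-C7 rises to a double bond, while C6-C9, C7-C1 and C4-C5 each drop to a single bond.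

Now to the calculation. The setting, unless another is named: electronic energy, ωB97M-V/def2-TZVP//B3LYP-D3(BJ)/def2-SVP, the gas phase, with a barrier measured from the separated molecules. This exo transition state, with the formyl group s-cis to the C4-C5 double bond, has a single imaginary frequency of 431i cm-1. Along the path the bonds change in one stage. To cross this saddle point the step needs a 20.1 kcal/mol barrier at ωB97M-V/def2-TZVP//B3LYP-D3(BJ)/def2-SVP in the gas phase, in electronic energy, above the separated molecules. The blind forecast of 27.0 kcal/mol for the barrier in electronic energy above the separated molecules at ωB97M-V/def2-TZVP//B3LYP-D3(BJ)/def2-SVP in the gas phase came out 6.9 kcal/mol too high. The whole step comes to a -44.2 kcal/mol reaction energy at ωB97M-V/def2-TZVP//B3LYP-D3(BJ)/def2-SVP in the gas phase, in electronic energy, between the separate, relaxed molecules of the two sides.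

Next comes the geometry of the saddle point. The optimised structure has a C1-C5 distance of 2.10 Å at the transition state. The forecast of 2.12 Å for C1-C5 came out 0.02 Å too long, which counts as a hit. Beside that bond stands a C6-C4 distance of 2.48 Å. The forecast of 2.48 Å for C6-C4 came out exactly right, which counts as a hit. The path ends with a C1-C5 distance of 1.54 Å at the product end of the path and a C6-C4 distance of 1.57 Å.

How far have the bonds come at the saddle point? Charges are IAO charges and bond orders are Wiberg bond orders in the IAO basis, at B3LYP-D3(BJ)/def2-SVP. The structure shows a C1-C5 bond order of 0.43 at the transition state and a C6-C4 bond order of 0.25. The four-carbon chain has a C9-C7 bond order of 1.38, a C6-C9 bond order of 1.55 and a C7-C1 bond order of 1.40. The second molecule has a C4-C5 bond order of 1.42. C1-C5 makes up 63% of the stretching of the two forming bonds in the imaginary mode, and C6-C4 makes up 37% of the stretching of the two forming bonds in the imaginary mode. C1-C5 stands at 44% of its change in bond order at the transition state, and C6-C4 stands at 26% of its change in bond order. On average the two forming bonds stand at 35% of their change in bond order. The blind forecast that the transition state would be central does not hold: this is an early transition state.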